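What is the barrier of the step `COc1ccc([N@@+:4](C)([CH2:2][C:6]#[CH:7])[O-:1])cc1>>COc1ccc([N:4](C)[O:1][CH:7]=[C:6]=[CH2:2])cc1`, given that one saddle point can be quoted as several numbers?

C7-O1 has to form and C2-N4 has to break. In the reactant, N4 carries a formal positive charge and bears O1 with its formal negative charge, a methyl group, the methoxy-substituted aryl ring and C2, a methylene group joined to the alkyne carbon C6; C7 is the terminal alkyne carbon. In the product both formal charges are gone: O1 is bonded to C7, and C7, C6 and C2 form an allene chain with C2 as its methylene end. C6-C2 rises to a double bond in the same step, and C7-C6, drawn triple in the reactant, is drawn double in the product. As drawn, from left to right, this step is a [2,3] shift of propargylamine N-oxides to O-allenyl hydroxylamines.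

How high is the saddle point? How far does that number move with the kind of energy, and how far with the level on the same geometries? Where does the step end?

Barriers are counted from the reactant at its lowest located minimum; unless something else is named they are given in electronic energy, in the gas phase, at ωB97M-V/def2-TZVP//B3LYP-D3(BJ)/def2-SVP. For the bare electronic energy, the calculation finds a 23.5 kcal/mol barrier at ωB97M-V/def2-TZVP//B3LYP-D3(BJ)/def2-SVP in the gas phase, in electronic energy, above the reactant at its lowest located minimum.

The next kind of energy brings a 21.7 kcal/mol barrier at ωB97M-V/def2-TZVP//B3LYP-D3(BJ)/def2-SVP in the gas phase, in electronic energy with zero-point energy, above the reactant at its lowest located minimum. Then comes a 21.8 kcal/mol barrier at ωB97M-V/def2-TZVP//B3LYP-D3(BJ)/def2-SVP in the gas phase, in enthalpy, above the reactant at its lowest located minimum. Beyond that stands a 21.3 kcal/mol barrier at ωB97M-V/def2-TZVP//B3LYP-D3(BJ)/def2-SVP in the gas phase, in free energy (harmonic, 1 atm), above the reactant at its lowest located minimum. The treatment of low modes after Grimme gives each vibration an entropy between that of a harmonic oscillator and that of a free rotor, the softer the vibration the closer to the rotor, while zero-point energy and enthalpy stay harmonic. That treatment yields a 21.6 kcal/mol barrier at ωB97M-V/def2-TZVP//B3LYP-D3(BJ)/def2-SVP in the gas phase, in free energy (low modes after Grimme, 1 atm), above the reactant at its lowest located minimum. The standard state is the last thing to vary: the computed values are a 21.3 kcal/mol barrier at ωB97M-V/def2-TZVP//B3LYP-D3(BJ)/def2-SVP in the gas phase, in free energy (harmonic, 1 M), above the reactant at its lowest located minimum and a 21.6 kcal/mol barrier at ωB97M-V/def2-TZVP//B3LYP-D3(BJ)/def2-SVP in the gas phase, in free energy (low modes after Grimme, 1 M), above the reactant at its lowest located minimum.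

What happens when the geometries stay and the method changes? Keeping the structures of the saddle point and of the minima on both sides as B3LYP-D3(BJ)/def2-SVP gave them, the barrier in electronic energy above the reactant at its lowest located minimum in the gas phase is 13.1 kcal/mol at B3LYP-D3(BJ)/def2-SVP, 14.3 kcal/mol at B3LYP/6-31G(d), 14.7 kcal/mol at B3LYP-D3(BJ)/def2-TZVP, 22.1 kcal/mol at ωB97X-D/6-311+G(d,p) and 23.5 kcal/mol at ωB97M-V/def2-TZVP. Each alternative can also be placed against the level that produced the geometries. Taking them one at a time, set against B3LYP-D3(BJ)/def2-SVP, B3LYP/6-31G(d)//B3LYP-D3(BJ)/def2-SVP raises the barrier, counted from the reactant at its lowest located minimum, by 1.2 kcal/mol, both in electronic energy in the gas phase. Next, set against B3LYP-D3(BJ)/def2-SVP, B3LYP-D3(BJ)/def2-TZVP//B3LYP-D3(BJ)/def2-SVP raises the barrier, counted from the reactant at its lowest located minimum, by 1.6 kcal/mol, both in electronic energy in the gas phase. And set against B3LYP-D3(BJ)/def2-SVP, ωB97X-D/6-311+G(d,p)//B3LYP-D3(BJ)/def2-SVP raises the barrier, counted from the reactant at its lowest located minimum, by 9.0 kcal/mol, both in electronic energy in the gas phase.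

Where does the step lead? The step shows a -24.0 kcal/mol reaction energy at B3LYP-D3(BJ)/def2-SVP in the gas phase, in electronic energy, between the minima at the two ends of the path. It also shows a -15.9 kcal/mol reaction energy at ωB97M-V/def2-TZVP//B3LYP-D3(BJ)/def2-SVP in the gas phase, in electronic energy, between the minima at the two ends of the path.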